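Question: for the step `CS(=O)(=O)[C:1]([CH:7]=[CH2:4])=[CH2:2].CC/[CH:9]=[N:3]/C>>CC[C@@H:9]1[CH2:4][CH:7]=[C:1](S(C)(=O)=O)[CH2:2][N:3]1C`, how high is the barrier at each of six levels of theory, and what reaction energy does each level give?

At the saddle point the reacting atoms C1, C2, N3, C9, C4 and C7 form a ring of six atoms, and the transition state is endo. The methylsulfonyl group stands on C1, the ethyl group on C9 and the methyl group on N3. Reading the two sides of the drawing, C4-C9 and C2-N3 form. C9-N3, C1-C2 and C4-C7 each drop to a single bond, and C7-C1 rises to a double bond.

The step drawn here, read from left to right, is a hetero-Diels-Alder reaction of a diene with a heterodienophile.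

The saddle point and the minima on both sides were optimised at B3LYP-D3(BJ)/def2-SVP, and every other level below is a single point on those structures. How high is the barrier on the way to the new ring, and what energy separates the two sides? Here the level is B3LYP-D3(BJ)/def2-SVP in the gas phase, energies are told in electronic energy and a barrier is measured from the separated molecules, save where something else is named. The calculation gives a 7.2 kcal/mol barrier above the separated molecules, in electronic energy at B3LYP-D3(BJ)/def2-SVP in the gas phase. For the two sides it finds a reaction energy of -35.9 kcal/mol between the separate, relaxed molecules of the two sides, in electronic energy at B3LYP-D3(BJ)/def2-SVP in the gas phase.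

How far does each other level stand from these two numbers? The first single point keeps the functional and changes the basis set. It comes to a 12.8 kcal/mol barrier above the separated molecules, in electronic energy at B3LYP-D3(BJ)/def2-TZVP//B3LYP-D3(BJ)/def2-SVP in the gas phase. Beside that barrier stands a reaction energy of -28.4 kcal/mol between the separate, relaxed molecules of the two sides, in electronic energy at B3LYP-D3(BJ)/def2-TZVP//B3LYP-D3(BJ)/def2-SVP in the gas phase. With B3LYP-D3(BJ)/def2-SVP as the reference, B3LYP-D3(BJ)/def2-TZVP//B3LYP-D3(BJ)/def2-SVP gives a barrier, counted from the separated molecules, that is 5.6 kcal/mol higher, in electronic energy in the gas phase.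

Now comes a different functional, taken with two basis sets. What does the first of this pair give for the same saddle point? It comes to a 9.8 kcal/mol barrier above the separated molecules, in electronic energy at M06-2X/6-311+G(d,p)//B3LYP-D3(BJ)/def2-SVP in the gas phase. Its partner number for the two sides is a reaction energy of -37.3 kcal/mol between the separate, relaxed molecules of the two sides, in electronic energy at M06-2X/6-311+G(d,p)//B3LYP-D3(BJ)/def2-SVP in the gas phase. With B3LYP-D3(BJ)/def2-SVP as the reference, M06-2X/6-311+G(d,p)//B3LYP-D3(BJ)/def2-SVP gives a barrier, counted from the separated molecules, that is 2.6 kcal/mol higher, in electronic energy in the gas phase.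

And the second basis set of the pair? This single point yields an 11.5 kcal/mol barrier above the separated molecules, in electronic energy at M06-2X/def2-TZVP//B3LYP-D3(BJ)/def2-SVP in the gas phase. For the two sides it has a reaction energy of -35.3 kcal/mol between the separate, relaxed molecules of the two sides, in electronic energy at M06-2X/def2-TZVP//B3LYP-D3(BJ)/def2-SVP in the gas phase. With B3LYP-D3(BJ)/def2-SVP as the reference, M06-2X/def2-TZVP//B3LYP-D3(BJ)/def2-SVP gives a barrier, counted from the separated molecules, that is 4.3 kcal/mol higher, in electronic energy in the gas phase.

Two other functionals remain, and the same two questions stand for each. The first of them yields a 9.0 kcal/mol barrier above the separated molecules, in electronic energy at PBE0-D3(BJ)/def2-TZVP//B3LYP-D3(BJ)/def2-SVP in the gas phase. Its number for the two sides is a reaction energy of -39.7 kcal/mol between the separate, relaxed molecules of the two sides, in electronic energy at PBE0-D3(BJ)/def2-TZVP//B3LYP-D3(BJ)/def2-SVP in the gas phase. With B3LYP-D3(BJ)/def2-SVP as the reference, PBE0-D3(BJ)/def2-TZVP//B3LYP-D3(BJ)/def2-SVP gives a barrier, counted from the separated molecules, that is 1.8 kcal/mol higher, in electronic energy in the gas phase.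

What does the last level give? The saddle point there stands at a 12.2 kcal/mol barrier above the separated molecules, in electronic energy at ωB97X-D/def2-TZVP//B3LYP-D3(BJ)/def2-SVP in the gas phase. The two sides come out with a reaction energy of -36.7 kcal/mol between the separate, relaxed molecules of the two sides, in electronic energy at ωB97X-D/def2-TZVP//B3LYP-D3(BJ)/def2-SVP in the gas phase. With B3LYP-D3(BJ)/def2-SVP as the reference, ωB97X-D/def2-TZVP//B3LYP-D3(BJ)/def2-SVP gives a barrier, counted from the separated molecules, that is 5.0 kcal/mol higher, in electronic energy in the gas phase.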